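`C[C:1]#[N+:4][S-:5].CC(C)(C)[C:9]#[CH:2]>>CC(C)(C)[c:9]1[c:1](C)[n:4][s:5][cH:2]1`

`Clc1ccccc1[C:1]#[N+:4][S-:5].CC(C)(C)[C:9]#[CH:2]>>CC(C)(C)[c:9]1[c:1](-c2ccccc2Cl)[n:4][s:5][cH:2]1`

The two reactions drawn here belong to one class: read from left to right, each is a 1,3-dipolar cycloaddition of a nitrile sulfide to an alkyne.

In both reactions the partner of the nitrile sulfide is the same terminal alkyne, with a tert-butyl group on C9 and a hydrogen on C2, and the reacting atoms carry the same labels. The nitrile sulfide is a chain of three atoms, C1, N4 and S5, drawn with a triple bond between C1 and N4, a formal positive charge on N4 and a formal negative charge on S5. Two bonds form, alike in both members: C1-C9 joins the carbon end of the nitrile sulfide to the substituted alkyne carbon, and S5-C2 joins its sulfur end to the terminal alkyne carbon. No bond is drawn as breaking. C1-N4 and C9-C2, each drawn triple on the left, stand as ring bonds on the right. The one group that differs sits directly on C1, an atom of the new bond C1-C9. In the methyl member it is a methyl group. In the 2-chlorophenyl member it is a benzene ring attached through one ring carbon, with chlorine on the adjacent ring carbon, further off from the reacting atoms. The products are neutral isothiazoles, each with a five-membered ring of three carbons, one nitrogen and one sulfur. In each product the tert-butyl group and the group of that member stand on adjacent ring carbons, and the remaining ring carbon, bonded to sulfur, keeps its hydrogen.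

Both members' barriers are counted from the separated molecules; the kind of energy and the medium stay the same throughout: electronic energy, in the gas phase; no lower barrier is named where the two lie within 1.0 kcal/mol; the geometries come from B3LYP-D3(BJ)/def2-SVP for both levels.

The methyl member comes to a barrier of 20.1 kcal/mol at B3LYP/def2-SVP, the 2-chlorophenyl member to one of 22.5 kcal/mol; between the two lies a gap of 2.4 kcal/mol, the methyl member being the lower.

The methyl member's barrier stands at 12.2 kcal/mol and the 2-chlorophenyl member's at 11.4 kcal/mol at B3LYP-D3(BJ)/def2-SVP; with 0.8 kcal/mol between the two, the barriers are too close to call.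

Between B3LYP/def2-SVP and B3LYP-D3(BJ)/def2-SVP the two barriers move by -7.9 kcal/mol (the methyl member) and -11.1 kcal/mol (the 2-chlorophenyl member); with its sign, as the 2-chlorophenyl member's barrier less the methyl member's, the gap reads +2.4 kcal/mol and then -0.8 kcal/mol: a move of 3.2 kcal/mol.

For the 312 pairs counted in this class, which 247 reactions make up, 7.7 kcal/mol is the median size of a barrier's move and 0.3 kcal/mol that of a gap's; eight of ten gaps move by 0.8 kcal/mol or less; counted over the 111 pairs whose gap is called at B3LYP/def2-SVP: the same order at B3LYP-D3(BJ)/def2-SVP in 79, the other order in 5, too close to call in 27; this pair is one of those counted.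

As for a further pair of this class, the gap at B3LYP/def2-SVP carries over to B3LYP-D3(BJ)/def2-SVP as it is, within 0.8 kcal/mol in eight cases of ten; the barriers themselves move at least twice as far: 7.7 kcal/mol in the median against 0.3 kcal/mol; these numbers are on the change of level alone, not on how true either level is.

This pair's gap moves by 3.2 kcal/mol, beyond the allowance of 0.8 kcal/mol; the pair's order, called at B3LYP/def2-SVP, comes too close to call at B3LYP-D3(BJ)/def2-SVP.

How often such an estimate holds was counted on some computed cases of the class; for further cases it may hold less often.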